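The ethoxy member: `C=C/[CH:2]=[N+:6](/C)[O-:9].CCO[C:7]#[CH:8]>>C=C[C@@H:2]1[N:6](C)[O:9][C:7](OCC)=[CH:8]1`. The cyclopropyl member: `C=C/[CH:2]=[N+:6](/C)[O-:9].C1CC1[C:7]#[CH:8]>>C=C[C@H:2]1[N:6](C)[O:9][C:7](C2CC2)=[CH:8]1`. The two reactions drawn here belong to one class: read from left to right, each is a 1,3-dipolar cycloaddition of a nitrone to an alkyne.

Both reactions start from the same nitrone, in which C2 is doubly bonded to N6 and carries a vinyl group and one hydrogen, while N6 carries a methyl group and O9. N6 bears a positive formal charge and O9 a negative one. The partner in each case is a terminal alkyne, with a triple bond between C7 and C8 and a hydrogen on C8. The bond changes as drawn are shared by both reactions: C2-C8 forms, O9-C7 forms, C2-N6 drops to a single bond, and C8-C7 drops from a triple to a double bond. No bond breaks in the drawing. The one group that is changed stands on C7, an atom that gains a bond: the ethoxy member has an ethoxy group joined to C7 through its oxygen, and the cyclopropyl member has a three-membered carbon ring joined to C7 through one ring carbon. Each product is a neutral five-membered ring of C2, N6, O9, C7 and C8, with the vinyl group on C2 and the methyl group on N6.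

Electronic energy and the level B3LYP-D3(BJ)/def2-SVP apply to every barrier here; gaps of 1.0 kcal/mol or less are left uncalled; the two barriers have the same kind of zero: the separated molecules; each structure is the one optimised in the gas phase, with the solvent model added by a single-point calculation. The ethoxy member comes to a barrier of 8.4 kcal/mol in the gas phase, the cyclopropyl member to one of 11.4 kcal/mol: the ethoxy member has the lower barrier, by 3.0 kcal/mol. In a conductor-like polarizable continuum model of toluene one finds a barrier of 11.1 kcal/mol for the ethoxy member and of 13.6 kcal/mol for the cyclopropyl member: the two lie 2.5 kcal/mol apart, and the ethoxy member has the lower barrier. The change from the gas phase to the conductor-like model of toluene moves the ethoxy member's barrier by +2.7 kcal/mol and the cyclopropyl member's by +2.2 kcal/mol; the gap between the two, counted as the cyclopropyl member's barrier less the ethoxy member's, changes from +3.0 kcal/mol to +2.5 kcal/mol, by 0.5 kcal/mol. Over 334 counted pairs, made of 339 reactions of this class, the same change of medium moves a barrier by 2.2 kcal/mol in the median and a pair's gap by 0.2 kcal/mol, sizes without sign; eight of ten gaps move by 0.5 kcal/mol or less; of the 224 pairs whose gap is called in the gas phase, the order in the conductor-like model of toluene is the same in 210, the reverse in none and too close to call in 14; this pair is among those counted. Where a further pair of the class comes in, the gap in the gas phase stands for the gap in the conductor-like model of toluene, give or take 0.5 kcal/mol in eight cases of ten; the barriers themselves move at least twice as far: 2.2 kcal/mol in the median against 0.2 kcal/mol; none of these numbers says how accurate the continuum model is. This pair's gap moves by 0.5 kcal/mol, within the allowance of 0.5 kcal/mol; the pair's order holds: the ethoxy member has the lower barrier in the gas phase and in the conductor-like model of toluene.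

How often such an estimate holds was counted on some computed cases of the class; for further cases it may hold less often.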